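The bonds to make and break stand in this drawing: `CC(C)([N+](=O)[O-])[C:5]#[CH:7].C[S:2][OH:8]>>CC(C)([N+](=O)[O-])/[CH:5]=[CH:7]/[S@@:2](C)=[O:8]`. O8-H8 breaks and H8 moves to C5, where C5-H8 forms; in the same step C7-S2 forms, joining the end carbon of the alkyne to sulfur. The alkyne is a terminal one: C7 carries a single hydrogen and a triple bond to C5. C5 is joined to a carbon that bears two methyl groups and a nitro group. The other molecule is methanesulfenic acid, in which S2 bears a methyl group and O8, and O8 bears H8. The product has a double bond between C5 and C7. C5 now bears the former H8 and the carbon with the nitro group, and C7 bears its own hydrogen and S2. S2 now holds O8 by a double bond as drawn, beside its methyl group, and it is a stereogenic centre. Across the new double bond, S2 and the carbon with the nitro group stand trans.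

30 reactions that we have computed ourselves make up a card (a summary in numbers, counted over reactions of one class) of this reaction's class: each is, as drawn, a syn addition of a sulfenic acid to an alkyne over five centres, giving the vinyl sulfoxide; these reactions all pair a terminal alkyne with methanesulfenic acid or another sulfenic acid; of each the card counts the path that forms the new stereogenic double bond in the (E) form; in all they have 6 to 12 non-hydrogen atoms. All energies here are electronic, at ωB97M-V/def2-TZVP//B3LYP-D3(BJ)/def2-SVP in the gas phase, and a barrier is measured from the separated molecules. 14.8 kcal/mol is the card's median barrier, and 10.9 kcal/mol to 16.9 kcal/mol holds eight of ten of its barriers. Tried on its own members, each left out in turn, the median of the others misses the calculated barrier by 1.7 kcal/mol on the mean; 60% of these estimates lie within two kcal/mol. For this reaction, left out of the count, the card says 14.9 kcal/mol. Calculated, this reaction's barrier is 10.6 kcal/mol. The range of eight in ten of the card's barriers has this one under its lower end. The estimate missed by 4.3 kcal/mol, too high; that is larger than the card's mean error of 1.7 kcal/mol. At the saddle point, in eight of ten of the card's reactions C5-H8 measures between 1.43 Å and 1.56 Å; the card's estimate is 1.46 Å, the calculated length 1.56 Å; in eight of ten of the card's reactions C7-S2 measures between 2.31 Å and 2.37 Å; the card's estimate is 2.34 Å, the calculated length 2.32 Å; in eight of ten of the card's reactions O8-H8 measures between 1.10 Å and 1.17 Å; the card's estimate is 1.16 Å, the calculated length 1.09 Å.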